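`Cl/[CH:4]=[CH:9]/[CH2:2][SiH3:3]>>Cl[C@@H:4]([SiH3:3])[CH:9]=[CH2:2]`

`c1ccc(/[CH:4]=[CH:9]/[CH2:2][SiH3:3])cc1>>c1ccc([C@H:4]([SiH3:3])[CH:9]=[CH2:2])cc1`

Each of the two reactions drawn here, read from left to right, is a 1,3-silyl shift of an allylsilane.

Start with what stays the same in both reactions. The silyl group, with its silicon Si3, sits on the methylene carbon C2; C2 is bonded to C9, and C9 is joined by a double bond to C4. Each reactant is an allylsilane: a three-carbon chain with silicon on one end carbon and the double bond running out to the other. In both the chloro member and the phenyl member, the bond Si3-C4 forms and the bond Si3-C2 breaks. The silyl group ends up on the opposite end of the chain. C2-C9 rises to a double bond and C9-C4 drops to a single bond. The one group that is changed stands on C4: a chlorine atom in the chloro member, a phenyl ring in the phenyl member. C4 gains the bond to Si3, which places the changed group directly on a reacting atom. Each product has a vinyl group, with C2 as its methylene end. C4 in the product carries four different substituents: a hydrogen, the silyl group, the vinyl group, and the chlorine atom or the phenyl ring.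

The two barriers have the same kind of zero: the reactant at its lowest located minimum; at 1.0 kcal/mol or less a gap counts as too close to call; the kind of energy and the level stay the same throughout: electronic energy, at B3LYP-D3(BJ)/def2-SVP; both media use one set of geometries, optimised in the gas phase.

For the chloro member the barrier in the gas phase is 52.1 kcal/mol, for the phenyl member it is 48.2 kcal/mol: the two lie 3.9 kcal/mol apart, and the phenyl member has the lower barrier.

In a conductor-like polarizable continuum model of toluene, the chloro member has a barrier of 51.8 kcal/mol and the phenyl member one of 47.7 kcal/mol, a gap of 4.1 kcal/mol with the phenyl member as the lower.

Between the gas phase and the conductor-like model of toluene the two barriers move by -0.3 kcal/mol (the chloro member) and -0.5 kcal/mol (the phenyl member); the gap between the two, counted as the phenyl member's barrier less the chloro member's, changes from -3.9 kcal/mol to -4.1 kcal/mol, by 0.2 kcal/mol.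

Among 257 counted pairs that 198 reactions of the class form, the median size of a barrier's move is 0.6 kcal/mol, that of a gap's move 0.2 kcal/mol; 0.5 kcal/mol or less is the move of eight gaps in ten; of the 166 pairs whose gap is called in the gas phase, the order in the conductor-like model of toluene is the same in 162, the reverse in none and too close to call in 4; this pair is among those counted.

Turning to a further pair of the class, the gap in the conductor-like model of toluene is estimated as the gap in the gas phase, plus or minus 0.5 kcal/mol in eight cases of ten; the barriers themselves move at least twice as far: 0.6 kcal/mol in the median against 0.2 kcal/mol; the 0.5 kcal/mol comes from the spread of the gaps' moves and says nothing of the error of the continuum model.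

Worked on this pair: a move of 0.2 kcal/mol, within the allowance of 0.5 kcal/mol; the pair's order holds: the phenyl member has the lower barrier in the gas phase and in the conductor-like model of toluene.

How often such an estimate holds was counted on some computed cases of the class; for further cases it may hold less often.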